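As drawn, `O=[C:5]1[CH2:2][C@@:9](c2ccncc2)(C(F)(F)F)[O:7]1>>O=[C:5]=[O:7].FC(F)(F)[C:9](c1ccncc1)=[CH2:2]` carries two groups on the ring carbon C9, a trifluoromethyl group and a pyridine ring bonded through the carbon para to its nitrogen, while the neighbouring ring carbon C2 is a methylene. The step drawn here, read from left to right, is a loss of carbon dioxide from a beta-lactone ([2+2] cycloreversion to an alkene). The reactant is a four-membered lactone: its ring runs from the carbonyl carbon C5 through the methylene carbon C2 to the quaternary carbon C9, then through the ring oxygen O7 back to C5. C5 also bears the exocyclic carbonyl oxygen, which carries no label; its double bond to C5 is drawn on both sides of the arrow. C9 bears four different substituents, namely O7, C2, the trifluoromethyl group and the pyridine ring, and it is a stereocentre in the drawn reactant. Two bonds of the ring break: C2-C5 breaks and C9-O7 breaks. The other two ring bonds stay in place: C2-C9 rises to a double bond and O7-C5 rises to a double bond. One product is carbon dioxide, `O=[C:5]=[O:7]`, in which C5 now bears two double bonds to oxygen, one of them to O7. The other product, with no stereocentre, is the alkene `[CH2:2]=[C:9](c1ccncc1)C(F)(F)F`, whose new double bond joins C2, now a terminal methylene, to C9, which bears the trifluoromethyl group and the pyridine ring. On geometries from B3LYP-D3(BJ)/def2-SVP throughout: electronic energies in the gas phase, with barriers from the reactant at its lowest located minimum. Between M06-2X/def2-TZVP and ωB97M-V/def2-TZVP this step's barrier moves by -0.9 kcal/mol: from 47.4 kcal/mol to 46.5 kcal/mol. Over 167 steps of the class, computed alike, that change has a median of -0.6 kcal/mol; its middle eight tenths run from -1.2 kcal/mol to 0.0 kcal/mol: this step lies inside that span. What to allow for on a next step of this class computed alike: 0.6 kcal/mol around the barrier at M06-2X/def2-TZVP with the class's median added, as in eight of ten or more of these steps. This step's own sum, 46.8 kcal/mol, misses its barrier at ωB97M-V/def2-TZVP by 0.3 kcal/mol: within the allowance; taken as it is, the barrier at M06-2X/def2-TZVP misses that at ωB97M-V/def2-TZVP by 0.9 kcal/mol; this step is one of the 167 steps counted.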